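How high is the barrier here, when one saddle point can be quoted as several different numbers?

Start with what is drawn: `CO[C:9](C)=[C:7]=O.CC(F)=[C:5]=[O:2]>>CO[C@:9]1(C)[C:7](=O)[O:2]/[C:5]1=C(\C)F`. In the first ketene, C9 carries a methoxy group and a methyl group and is double-bonded to C7, the carbonyl carbon. In the second ketene, C5 is the central carbon, double-bonded to O2, and its outer neighbour carries a methyl group and a fluorine. The step drawn here, read from left to right, is a [2+2] cycloaddition of two ketenes to a 4-alkylidene beta-lactone (the diketene type). The new bonds are C9-C5 and C7-O2, while C9-C7 and C5-O2 each drop to a single bond. The product as drawn holds a four-membered ring.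

The forecaster reasoned that the methoxy group on C9 would lower the barrier by stabilising developing positive charge. It reasoned that the fluorine would lower it further by making C5 a better acceptor. The bending of both cumulenes and the heavily substituted C9 should push the barrier back up. The forecaster concluded that the barrier would sit somewhat below that of unsubstituted ketene pairing. The forecaster reasoned that trading cumulated double bonds for two new single bonds, an ester carbonyl and an exocyclic alkene would release energy. It expected the ring, the substituted C9 and the lost methoxy stabilisation to give part of that back.

To put numbers on this, the level is ωB97M-V/def2-TZVP//B3LYP-D3(BJ)/def2-SVP in the gas phase and the energies are given in electronic energy, unless something else is named; a barrier is counted from the separated molecules. The calculation finds a 6.8 kcal/mol barrier in electronic energy above the separated molecules at ωB97M-V/def2-TZVP//B3LYP-D3(BJ)/def2-SVP in the gas phase. The blind forecast of 20.0 kcal/mol for the barrier in electronic energy above the separated molecules at ωB97M-V/def2-TZVP//B3LYP-D3(BJ)/def2-SVP in the gas phase was 13.2 kcal/mol too high.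

Now the vibrations enter, one correction at a time. The first correction yields a 7.9 kcal/mol barrier in electronic energy with zero-point energy above the separated molecules at ωB97M-V/def2-TZVP//B3LYP-D3(BJ)/def2-SVP in the gas phase. The second brings a 7.3 kcal/mol barrier in enthalpy above the separated molecules at ωB97M-V/def2-TZVP//B3LYP-D3(BJ)/def2-SVP in the gas phase. The third arrives at a 21.1 kcal/mol barrier in free energy (harmonic, 1 atm) above the separated molecules at ωB97M-V/def2-TZVP//B3LYP-D3(BJ)/def2-SVP in the gas phase.

The treatment of low modes after Grimme gives each vibration an entropy between that of a harmonic oscillator and that of a free rotor, the softer the vibration the closer to the rotor, while zero-point energy and enthalpy stay harmonic. Applied to this saddle point, that treatment gives a 21.5 kcal/mol barrier in free energy (low modes after Grimme, 1 atm) above the separated molecules at ωB97M-V/def2-TZVP//B3LYP-D3(BJ)/def2-SVP in the gas phase.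

The standard state is the last choice. Changing it gives a 19.2 kcal/mol barrier in free energy (harmonic, 1 M) above the separated molecules at ωB97M-V/def2-TZVP//B3LYP-D3(BJ)/def2-SVP in the gas phase. Its partner with the treated low modes is a 19.6 kcal/mol barrier in free energy (low modes after Grimme, 1 M) above the separated molecules at ωB97M-V/def2-TZVP//B3LYP-D3(BJ)/def2-SVP in the gas phase.

Where does the step lead? The path ends with a reaction energy in electronic energy between the minima at the two ends of the path at ωB97M-V/def2-TZVP//B3LYP-D3(BJ)/def2-SVP in the gas phase that comes to -49.6 kcal/mol. Beside it stands a reaction energy in electronic energy between the minima at the two ends of the path at B3LYP-D3(BJ)/def2-SVP in the gas phase that comes to -45.5 kcal/mol. The third figure for this step is a reaction energy in electronic energy between the separate, relaxed molecules of the two sides at ωB97M-V/def2-TZVP//B3LYP-D3(BJ)/def2-SVP in the gas phase that comes to -54.0 kcal/mol. The blind forecast of -15.0 kcal/mol for the reaction energy in electronic energy between the separate, relaxed molecules of the two sides at ωB97M-V/def2-TZVP//B3LYP-D3(BJ)/def2-SVP in the gas phase was 39.0 kcal/mol too high.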